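`C[C:6]1=[CH:3][CH2:5][S:1](=O)(=O)[CH2:10][CH:4]=[C:7]1c1cc(F)cc(F)c1`

Two bonds have to break, C5-S1 and C10-S1, in this reaction: `C[C:6]1=[CH:3][CH2:5][S:1](=O)(=O)[CH2:10][CH:4]=[C:7]1c1cc(F)cc(F)c1>>C/[C:6]([CH:3]=[CH2:5])=[C:7](\c1cc(F)cc(F)c1)[CH:4]=[CH2:10].O=[S:1]=O`. As drawn, from left to right, this step is a cheletropic loss of sulfur dioxide from a 2,7-dihydrothiepine 1,1-dioxide to a hexa-1,3,5-triene whose middle double bond is cis along the chain. In the triene that forms, the chain runs cis through the middle double bond, so the two other groups on that bond, one of them a methyl group, stand cis to each other; whether the bond is labelled E or Z depends only on the priority ranks of its groups. What are you looking at on the left? A seven-membered ring that runs S1, C5, C3, C6, C7, C4, C10 and back to S1. What does the sulfur atom carry? Two oxygen atoms, each doubly bonded, and the two ring carbons C5 and C10, which are methylene groups. Next to them you find C3 and C4, each with one hydrogen and each at one end of a ring double bond: C3 is double-bonded to C6, C4 to C7. Where are the substituents? C6 bears a methyl group, and C7 bears a phenyl ring with two fluorine atoms, both meta to the ring carbon attached to C7. Now, what is new on the right? C3-C6 drops to a single bond, and C7-C4 drops to a single bond. C5-C3 rises to a double bond, C6-C7 rises to a double bond, and C4-C10 rises to a double bond. And where does the sulfur go? S1 leaves with its two oxygen atoms as `O=S=O`, and the carbon chain that remains is the open triene `[CH2:5]=[CH:3]/[C:6](C)=[C:7](\[CH:4]=[CH2:10])c1cc(F)cc(F)c1`, with C5 and C10 as its two methylene ends, each bonded to one carbon. Gas phase, electronic energies, barriers from the reactant at its lowest located minimum; the geometries come from B3LYP-D3(BJ)/def2-SVP. +17.0 kcal/mol: by so much this step's barrier moves from B3LYP-D3(BJ)/def2-SVP, 23.2 kcal/mol, to ωB97M-V/def2-TZVP, 40.2 kcal/mol. Over 109 steps of the class, computed alike, that change has a median of +16.9 kcal/mol; its middle eight tenths run from +16.1 kcal/mol to +17.3 kcal/mol: this step lies inside that span. For a next step computed alike expect the barrier at ωB97M-V/def2-TZVP within 0.8 kcal/mol of its barrier at B3LYP-D3(BJ)/def2-SVP plus the class's median: of the steps counted, eight of ten or more bear that out. This step itself: 23.2 kcal/mol at B3LYP-D3(BJ)/def2-SVP against 40.2 kcal/mol at ωB97M-V/def2-TZVP, 17.0 kcal/mol apart; with the median added 40.1 kcal/mol, 0.1 kcal/mol apart: within the allowance. The 109 steps counted include this step.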